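`C[N:4]=[N+:7]=[N-:3].C/[CH:5]=[CH:9]\[N+](=O)[O-]>>C[N:4]1[N:7]=[N:3][C@H:9]([N+](=O)[O-])[C@@H:5]1C`

`C=CC[N:4]=[N+:7]=[N-:3].C/[CH:5]=[CH:9]\[N+](=O)[O-]>>C=CC[N:4]1[N:7]=[N:3][C@@H:9]([N+](=O)[O-])[C@H:5]1C`

The two reactions drawn here belong to one class: read from left to right, each is a 1,3-dipolar cycloaddition of an azide to an alkene.

The single change between the two structures is the group on N4: a methyl group in the methyl member, an allyl group in the allyl member. N4 gains a bond in the reaction, and the changed group is attached directly to it; in the allyl member, a methylene carbon separates N4 from the carbon-carbon double bond of that group. One molecule of each member is an azide, methyl azide in the methyl member and allyl azide in the allyl member, with the unbranched nitrogen chain N4, N7, N3; N7 bears a formal positive charge and N3 a formal negative charge. The partner is the same in both: a nitroalkene in which C5 and C9 are joined by a double bond, with a methyl group on C5 and a nitro group on C9, these two groups drawn cis. In both reactions two new bonds form, N4-C5 and N3-C9, and no bond is drawn as breaking. C5-C9 and N4-N7 each drop to a single bond. Each product is a triazoline, a five-membered ring of N4, N7, N3, C9 and C5 with a double bond between N7 and N3. In it C5 bears the methyl group of the alkene, C9 the nitro group, and N4 the methyl or allyl group; the double bond of the allyl group is still present in the product of the allyl member.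

The zero of both barriers is the separated molecules; every barrier below is an electronic energy in the gas phase; the geometries come from B3LYP-D3(BJ)/def2-SVP for both levels; no lower barrier is named where the two lie within 1.0 kcal/mol. At B3LYP/def2-SVP one finds a barrier of 18.5 kcal/mol for the methyl member and of 18.4 kcal/mol for the allyl member, a gap of 0.1 kcal/mol: too close to call. At B3LYP-D3(BJ)/def2-SVP, the methyl member has a barrier of 11.6 kcal/mol and the allyl member one of 9.5 kcal/mol; between the two lies a gap of 2.1 kcal/mol, the allyl member being the lower. From B3LYP/def2-SVP to B3LYP-D3(BJ)/def2-SVP the methyl member's barrier moves by -6.9 kcal/mol and the allyl member's by -8.9 kcal/mol; the gap between the two, counted as the allyl member's barrier less the methyl member's, changes from -0.1 kcal/mol to -2.1 kcal/mol, by 2.0 kcal/mol. With 490 pairs of 505 reactions of this class counted, a gap moves by 0.6 kcal/mol in the median where a barrier moves by 7.5 kcal/mol (sizes alone), and by 1.3 kcal/mol or less in eight pairs of ten; the order that is called at B3LYP/def2-SVP, in 267 pairs, stands at B3LYP-D3(BJ)/def2-SVP in 218, is turned round in 1 and is too close to call in 48; the count takes in this pair too. Turning to a further pair of the class, the gap at B3LYP/def2-SVP carries over to B3LYP-D3(BJ)/def2-SVP as it is, within 1.3 kcal/mol in eight cases of ten; a barrier by itself moves by 7.5 kcal/mol in the median, at least twice as far as a gap (0.6 kcal/mol); how true either level is lies outside these numbers. Here the gap moves by 2.0 kcal/mol, which is beyond the allowance of 1.3 kcal/mol; and an order that cannot be called at B3LYP/def2-SVP is called at B3LYP-D3(BJ)/def2-SVP: the lower barrier is the allyl member's.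

How often such an estimate holds was counted on some computed cases of the class; for further cases it may hold less often.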